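`COc1ccccc1[C@H:4](C)[c:8]1[n:6][o:5][c:7](=O)[o:3]1`

C4 carries a hydrogen, a methyl group, an aryl ring with an ortho methoxy group, and C8 of a five-membered ring: `COc1ccccc1[C@H:4](C)[c:8]1[n:6][o:5][c:7](=O)[o:3]1>>COc1ccccc1[C@H:4](C)[N:6]=[C:8]=[O:3].O=[C:7]=[O:5]`. As drawn, from left to right, this step is a loss of carbon dioxide from a dioxazolone to an isocyanate (the Lossen type).

Walking the ring once: C8, N6, O5, C7, O3, back to C8. C8 is the ring carbon that holds the side chain, and it has a double bond to N6 and a single bond to O3. N6 bears nothing beyond its two ring neighbours and is tied to O5 by a single bond. C7 is the carbonyl carbon, with an exocyclic oxygen and single bonds to O5 and O3. No bond of the aryl ring, the methoxy group or the methyl group changes, and the carbon-nitrogen double bond of the ring is drawn on both sides of the arrow.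

Three bonds break: C4-C8, N6-O5 and C7-O3. One forms: C4-N6. The five-membered ring is gone. With N6-O5 and C7-O3 broken, C7 leaves with O5 and its exocyclic oxygen as a separate molecule of carbon dioxide, `O=[C:7]=[O:5]`, and O5-C7 rises to a double bond. C4-C8 is lost and C4-N6 is the new bond: C4 now bears nitrogen where it bore carbon, and the drawing keeps the same arrangement of hydrogen, methyl and aryl around it. C8-O3 rises to a double bond, and C8 is now the middle carbon of the chain N6, C8, O3, with two double bonds and no other substituent: `COc1ccccc1[C@H](C)N=C=O`.

Gas phase, electronic energies, barriers from the reactant at its lowest located minimum; the geometries come from B3LYP-D3(BJ)/def2-SVP. From B3LYP-D3(BJ)/def2-SVP to B3LYP-D3(BJ)/def2-TZVP this step's barrier goes from 37.3 kcal/mol to 33.6 kcal/mol: by -3.7 kcal/mol. Eight of ten of the 132 steps of its class computed alike show a move between -4.5 kcal/mol and -3.1 kcal/mol, with a median of -3.9 kcal/mol: this step lies inside that span. What to allow for on a next step of this class computed alike: 0.8 kcal/mol around the barrier at B3LYP-D3(BJ)/def2-SVP with the class's median added, as in eight of ten or more of these steps. Held against this step: the sum, 33.4 kcal/mol, lies 0.2 kcal/mol from the barrier at B3LYP-D3(BJ)/def2-TZVP, 33.6 kcal/mol: inside the allowance. B3LYP-D3(BJ)/def2-TZVP puts this step's barrier too low: on the same geometries ωB97M-V/def2-TZVP gives 42.3 kcal/mol.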